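What comes to mind on seeing only `CO/[CH:7]=[CH:6]/[CH:1]=[O:9].C/[CH:4]=[CH:5]\C>>CO[C@@H:7]1[CH:6]=[CH:1][O:9][C@H:5](C)[C@@H:4]1C`? The forecaster reasoned that the carbonyl oxygen and the far end of the conjugated chain would act together as one four-atom unit against the alkene. As drawn, from left to right, this step is a hetero-Diels-Alder reaction of a heterodiene with an alkene. Partner A is `CO/[CH:7]=[CH:6]/[CH:1]=[O:9]`, which bears C1, C6, C7 and O9, and partner B is `C/[CH:4]=[CH:5]\C`, which bears C4 and C5. In the drawing, C7 carries the methoxy group, and C4 and C5 each carry a methyl group. C7-C4 and O9-C5 form, C6-C1 rises to a double bond, C7-C6, C1-O9 and C4-C5 drop to single bonds, and a six-membered ring closes.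

What would set the cost of this step? The forecaster argued that the methoxy group should push electron density into C7 and dampen the electrophilicity of that end. The forecaster thought that the two methyl groups would supply modest donation and no help by conjugation. It reasoned that neither side would bring a strong activating group. It argued that two molecules joining into one should lose a great deal of entropy. It concluded that all of this would weigh on the free-energy barrier.

And the geometry? The forecaster reasoned that the oxygen would be the weaker bond-former. It expected the carbon-carbon bond to be the more developed one, and it expected the carbon-oxygen bond to stay noticeably longer. The forecaster expected the transition state to sit roughly midway between reactants and product.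

Each of these claims needs its own number. How does the path run, and what marks its saddle point? The path runs in one stage, through a saddle point with a single imaginary frequency of 532i cm-1. What separates the two carbons there? The optimised structure has C7-C4 at 2.07 Å at the transition state. The forecast of 2.12 Å for C7-C4 was 0.05 Å too long, which counts as a hit. And the carbon-oxygen contact? The same structure has O9-C5 at 2.05 Å. The forecast of 2.38 Å for O9-C5 was 0.33 Å too long. For scale, the product carries C7-C4 at 1.55 Å at the product end of the path and O9-C5 at 1.44 Å.

Lengths alone leave open how much bonding has developed, and that needs a second measure. Here the charges are IAO charges and the bond orders are of Wiberg's kind, in the IAO basis, at B3LYP-D3(BJ)/def2-SVP. The saddle point shows a bond order of 0.46 for C7-C4 at the transition state and a bond order of 0.35 for O9-C5. Along the chain of partner A stand a bond order of 1.46 for C6-C1, a bond order of 1.28 for C7-C6 and a bond order of 1.43 for C1-O9. Partner B has a bond order of 1.39 for C4-C5.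

What of the atoms at the ends of the new carbon-oxygen contact? The path opens with C5 with a charge of -0.14 e at the reactant end of the path and then comes to C5 with a charge of 0.01 e at the transition state. Beside that stand O9 with a charge of -0.43 e at the reactant end of the path and then O9 with a charge of -0.46 e at the transition state.

How far has each forming bond come? C7-C4 has made 48% of its change in bond order, and O9-C5 has made 38% of its change in bond order. The two forming bonds have made 43% of their change in bond order on average, with a synchronicity of 0.89 at the transition state. Where on the path does that place the saddle point? The blind forecast that the transition state would be central holds: the transition state is central.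

That leaves the energy. Energies are given in free energy (low modes after Grimme, 1 atm) at ωB97M-V/def2-TZVP//B3LYP-D3(BJ)/def2-SVP in the gas phase and a barrier is counted from the separated molecules, unless something else is named. What does the finished ring offer? The calculation finds a -5.3 kcal/mol reaction energy at ωB97M-V/def2-TZVP//B3LYP-D3(BJ)/def2-SVP in the gas phase, in free energy (low modes after Grimme, 1 atm), between the separate, relaxed molecules of the two sides. How is the cost of reaching the saddle point shared between the partners? The electronic distortion energy of partner A at B3LYP-D3(BJ)/def2-SVP in the gas phase, 21.0 kcal/mol, is larger than that of partner B, 14.4 kcal/mol. The 21.0 kcal/mol of electronic energy to distort partner A, the 14.4 kcal/mol of electronic energy to distort partner B and the electronic interaction energy of -14.4 kcal/mol between them add up to the barrier of 21.0 kcal/mol in electronic energy above the separated molecules at B3LYP-D3(BJ)/def2-SVP in the gas phase. How high is the climb to the saddle point? The calculation gives a barrier of 41.7 kcal/mol at ωB97M-V/def2-TZVP//B3LYP-D3(BJ)/def2-SVP in the gas phase, in free energy (low modes after Grimme, 1 atm), above the separated molecules. The blind forecast of 39.0 kcal/mol for the barrier in free energy (low modes after Grimme, 1 atm) above the separated molecules at ωB97M-V/def2-TZVP//B3LYP-D3(BJ)/def2-SVP in the gas phase was 2.7 kcal/mol too low.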